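`O=[C:5]=[CH:7]Br.O=[N+]([O-])c1cccc([CH:9]=[O:8])c1`

Student: What happens to this ring closure when the bromo group on C7 is replaced by a chloro group?

Tutor: Start with what stays the same. The aldehyde `[O:8]=[CH:9]c1cccc([N+](=O)[O-])c1`, with its nitro group on the ring, is the partner in both reactions, and the same atoms react. Two bonds form, C7-C9 and C5-O8. C7-C5 and C9-O8 each drop to a single bond. The product, `O=[C:5]1[O:8][C@H:9](c2cccc([N+](=O)[O-])c2)[C@@H:7]1Br` in the bromo case, holds a four-membered ring.

Now the one change. In one reaction the other partner is `O=[C:5]=[CH:7]Br`, the bromo member; in the other it is `O=[C:5]=[CH:7]Cl`, the chloro member. The varied group stands on C7 itself, an atom that gains a bond. That leaves three questions. Does the barrier move? Does the distance between C7 and C9 at the saddle point differ? And does the bond at the other end of the ring respond?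

Take the barrier. The convention is this: barriers are counted from the separated molecules; unless something else is named they are given in electronic energy, in the gas phase, at ωB97M-V/def2-TZVP//B3LYP-D3(BJ)/def2-SVP. With that settled, going from the bromo member to the chloro member lowers the barrier in electronic energy above the separated molecules at ωB97M-V/def2-TZVP//B3LYP-D3(BJ)/def2-SVP in the gas phase by 1.5 kcal/mol, from 20.3 kcal/mol to 18.8 kcal/mol.

Next, the two saddle points, with one definition to fix: by bond order is meant the Wiberg bond order in the IAO basis, at B3LYP-D3(BJ)/def2-SVP. The group stands on C7. The bond to look at now is C7-C9, and C7-C9 at the transition state of the chloro member, 2.47 Å, is longer than that bond at the transition state of the bromo member, 2.43 Å.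

Then comes the other new bond. The optimised structures have lengths of 2.43 Å for C7-C9 and 1.72 Å for C5-O8 at the transition state of the bromo member, and lengths of 2.47 Å for C7-C9 and 1.72 Å for C5-O8 at the transition state of the chloro member. Across the pair, the two members are about the same in the C5-O8 distance, the share of its change in bond order that C7-C9 has made and the share of its change in bond order that C5-O8 has made, all at the transition state. Within the chloro member, C5-O8 is further along than C7-C9 at the transition state of the chloro member. As for the place on the path, the transition state is early in both members.

Where does the step end? Here the reaction energy in electronic energy between the separate, relaxed molecules of the two sides at ωB97M-V/def2-TZVP//B3LYP-D3(BJ)/def2-SVP in the gas phase for the bromo member, -33.2 kcal/mol, is higher than that for the chloro member, -34.7 kcal/mol.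

And the barrier at the level used for the geometries? There the barrier in electronic energy above the separated molecules at B3LYP-D3(BJ)/def2-SVP in the gas phase for the chloro member, 12.8 kcal/mol, is lower than that for the bromo member, 14.5 kcal/mol.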